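The fluoro member: `C[C:1](C)=[CH:5]F.Fc1c(F)c(F)c([C:6](=[O:7])[O:3][OH:2])c(F)c1F>>C[C:1]1(C)[C@@H:5](F)[O:2]1.Fc1c(F)c(F)c([C:6]([OH:7])=[O:3])c(F)c1F`

The nitro member: `C[C:1](C)=[CH:5][N+](=O)[O-].Fc1c(F)c(F)c([C:6](=[O:7])[O:3][OH:2])c(F)c1F>>C[C:1]1(C)[C@@H:5]([N+](=O)[O-])[O:2]1.Fc1c(F)c(F)c([C:6]([OH:7])=[O:3])c(F)c1F`

The two reactions drawn here belong to one class: read from left to right, each is an epoxidation of an alkene by a peracid (the Prilezhaev reaction).

The oxidant is the same in both members: a pentafluorophenyl ring is bonded to C6, C6 is doubly bonded to O7 and singly bonded to O3, and the peroxy chain runs from O3 through O2 to H2. The alkene has the same frame in both: C1 carries two methyl groups and is doubly bonded to C5, and C5 carries one hydrogen. O2 is the oxygen transferred to the alkene. C1-O2 and C5-O2 form, and C1-C5 drops to a single bond. O2-O3 breaks and O2-H2 breaks. H2 passes to O7, where H2-O7 forms. In the carboxyl unit, O3-C6 rises to a double bond and C6-O7 drops to a single bond.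

The one group that is changed stands on C5: a fluorine atom in the fluoro member, and in the nitro member a nitro group bonded through its nitrogen, which carries a formal positive charge beside a formal negative charge on one of its oxygens. This group sits directly on a reacting atom, the carbon that takes up the new bond to O2, and one bond away from C1.

The products are an epoxide and pentafluorobenzoic acid. The epoxide ring has three atoms, two carbons and one oxygen. C1 keeps its two methyl groups, and C5 keeps its hydrogen and the varied group.

The energies in both media rest on the geometries optimised in the gas phase; a barrier means, for both members, the height above the separated molecules; electronic energy and the level B3LYP-D3(BJ)/def2-SVP hold for every barrier here; at 1.0 kcal/mol or less a gap counts as too close to call.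

The fluoro member comes to a barrier of 7.3 kcal/mol in the gas phase, the nitro member to one of 13.1 kcal/mol; the gap is 5.8 kcal/mol, and the lower barrier is the fluoro member's.

In a conductor-like polarizable continuum model of toluene the calculation gives 6.2 kcal/mol for the fluoro member and 12.4 kcal/mol for the nitro member; the fluoro member's is the lower by 6.2 kcal/mol.

With the change of medium the fluoro member's barrier moves by -1.1 kcal/mol and the nitro member's by -0.7 kcal/mol; the nitro member's barrier less the fluoro member's makes a gap of +5.8 kcal/mol before the change and of +6.2 kcal/mol after, a move of 0.4 kcal/mol.

Across 549 counted pairs of 402 reactions in this class, the median size of a barrier's move is 0.8 kcal/mol, that of a gap's move 0.3 kcal/mol; 0.7 kcal/mol or less holds for eight of ten gaps; the order that is called in the gas phase, in 388 pairs, stands in the conductor-like model of toluene in 357, is turned round in none and is too close to call in 31; the count holds this pair too.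

As for a further pair of this class, the estimate of the gap in the conductor-like model of toluene is the gap in the gas phase, to within 0.7 kcal/mol in eight cases of ten; a single barrier is another matter: its median move, 0.8 kcal/mol, is at least twice the gap's, 0.3 kcal/mol; none of these numbers says how accurate the continuum model is.

Here the gap moves by 0.4 kcal/mol and so lies within the 0.7 kcal/mol that eight of ten keep; the order of the two holds, with the fluoro member the lower in the gas phase as in the conductor-like model of toluene.

How often such an estimate holds was counted on some computed cases of the class; for further cases it may hold less often.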